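In `COC(=O)[C:7]1=[C:9](c2cccc([N+](=O)[O-])c2)[CH2:5][N:3]=[N:6][CH2:4]1>>COC(=O)[C:7]([C:9](c1cccc([N+](=O)[O-])c1)=[CH2:5])=[CH2:4].[N:3]#[N:6]`, a methyl ester group sits on C7 through its carbonyl carbon, and a phenyl ring carrying a nitro group meta to the point of attachment sits on C9. The step drawn here, read from left to right, is a retro-Diels-Alder loss of dinitrogen from a 3,6-dihydropyridazine to a diene. The reactant is a six-membered ring made up of C7, C9, C5, N3, N6 and C4, with a carbon-carbon double bond between C7 and C9 and a nitrogen-nitrogen double bond between N3 and N6. C5 links C9 to N3, and C4 links C7 to N6. Each of these two carbons carries two hydrogens and no other substituent, so the groups named above stand on the ring carbons directly bonded to the reacting methylene carbons. Two bonds break, C5-N3 and C4-N6, and the ring opens into two molecules. N3 and N6 leave as dinitrogen, in which a triple bond joins them. The four carbons left behind form an open chain running C5, C9, C7, C4. In that chain, C5-C9 rises to a double bond and C7-C4 rises to a double bond, while C9-C7 drops to a single bond. C5 and C4 are the methylene ends of the diene, and C9 and C7 are its inner carbons, bearing the aryl and ester groups respectively. The barriers told here are electronic energies, all at B3LYP-D3(BJ)/def2-SVP; as its zero a barrier has the reactant at its lowest located minimum; the structures are the gas-phase ones throughout, and a solvent model is laid on them in single-point calculations. For this step the calculation gives a barrier of 10.8 kcal/mol in the gas phase and of 12.7 kcal/mol in a conductor-like polarizable continuum model of acetonitrile: a change of +1.9 kcal/mol. Taking the 345 counted steps of the class together, the same change of medium shifts the barrier by +1.9 kcal/mol in the median, and by +0.8 kcal/mol to +2.3 kcal/mol in eight of ten; this step is one of the counted; it lies within that span. Turning to a further step of this class, to get the barrier in the conductor-like model of acetonitrile, add 1.9 kcal/mol to the one in the gas phase; the margin on that is 1.1 kcal/mol, the farthest that the span runs from its median; such a margin leaves the continuum model's own error aside; the margin of this class is larger than half of its median shift (1.1 kcal/mol against 1.9 kcal/mol): in eight of ten counted steps the barrier shifts the same way, by +0.8 kcal/mol at one end and +2.3 kcal/mol at the other. Put to this step, the rule gives 10.8 kcal/mol plus 1.9 kcal/mol, or 12.7 kcal/mol: to the tenth the barrier computed in the conductor-like model of acetonitrile; had nothing been added, 1.9 kcal/mol would lie between the two.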